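The groups next to the reacting atoms can be read straight from the drawing: `FC(F)[C:8]1=[CH:4][CH:2]=[CH:5][CH2:1][S:3]1>>FC(F)[C:8](/[CH:4]=[CH:2]\[CH:5]=[CH2:1])=[S:3]`. A difluoromethyl group sits on C8, the ring carbon bonded to the sulfur S3, and the other ring neighbour of S3 is the methylene carbon C1, which is joined to C5. C4, C2 and C5 carry one hydrogen each. The reactant is a six-membered ring with one sulfur atom. Within it, C4-C8 and C5-C2 are drawn as double bonds, linked through the single bond C2-C4.

As drawn, from left to right, this step is a six-electron ring opening of a 2H-thiopyran, in which the bond from sulfur to the saturated ring carbon breaks, to an open-chain thiocarbonyl compound with a cis middle double bond. S3-C1 breaks. C4-C8 and C5-C2 drop to single bonds. C2-C4, S3-C8 and C1-C5 each rise to a double bond.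

From the structures one would expect the cost of the step to depend on what is lost and what is gained. The forecaster reasoned that a carbon-sulfur single bond would be given up for a weak carbon-sulfur double bond. It expected the difluoromethyl group on C8 to leave that cost unlowered. The forecaster inferred its figure for the barrier from that balance of bonds. It thought the open chain should lie above the closed ring, and that the bond broken should be strong compared with the bond made. The transition state should therefore look like the open form, with S3-C1 largely stretched and S3-C8 already shortened, and it should lie late. The forecaster pictured one concerted motion through a single saddle, which would give a smooth path in one stage.

What follows is electronic energy at B3LYP-D3(BJ)/def2-SVP in the gas phase, with each barrier counted from the minimum at the reactant end of the path, wherever nothing else is named. Throughout, by bond order is meant the Wiberg bond order in the IAO basis, by charge the IAO charge.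

The bond to watch on the path is S3-C1. Once 27% of the stretch of the path in which the bonds change lies behind, the electronic energy at B3LYP-D3(BJ)/def2-SVP in the gas phase has come to 17.3 kcal/mol above the minimum at the reactant end of the path; S3-C1 measures 2.17 Å (bond order 0.81).

Where does the transition state lie? The transition state lies at 68% of the stretch of the path in which the bonds change.

How high does that saddle stand? The calculation assigns it a 33.1 kcal/mol barrier above the minimum at the reactant end of the path, in electronic energy at ωB97M-V/def2-TZVP//B3LYP-D3(BJ)/def2-SVP in the gas phase. Along the path itself the saddle has a 25.5 kcal/mol barrier above the minimum at the reactant end of the path, in electronic energy at B3LYP-D3(BJ)/def2-SVP in the gas phase. The blind forecast of 27.0 kcal/mol for the barrier in electronic energy above the minimum at the reactant end of the path at B3LYP-D3(BJ)/def2-SVP in the gas phase came out 1.5 kcal/mol too high, which counts as a hit. As to its position, the blind forecast that the transition state would be late holds: judged by how far the bond change has come at the transition state, 71% (under 40% early, over 60% late), the transition state is late; the per cent of the stretch says where it lies on the way, which is another measure. The blind forecast that the path would run in one stage holds: the path has a single stage.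

The same bond, S3-C1, is the one to read beyond the saddle. Once 75% of the stretch of the path in which the bonds change lies behind, the electronic energy at B3LYP-D3(BJ)/def2-SVP in the gas phase has come to 25.3 kcal/mol above the minimum at the reactant end of the path; S3-C1 measures 2.63 Å (bond order 0.27).

The point at 75% of that stretch is not the path's end: its energy stands 5.0 kcal/mol above the minimum at the product end of the path. The calculation gives a reaction energy of 20.3 kcal/mol between the minima at the two ends of the path, in electronic energy at B3LYP-D3(BJ)/def2-SVP in the gas phase.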